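`c1ccc([C:1]2=[CH:5][C:7](=[O:8])[C:4](=[O:9])[O:6]2)c(C2OCCO2)c1>>c1ccc([C:1]([CH:5]=[C:7]=[O:8])=[O:6])c(C2OCCO2)c1.[C-:4]#[O+:9]`

`CCOc1ccccc1[C:1]1=[CH:5][C:7](=[O:8])[C:4](=[O:9])[O:6]1>>CCOc1ccccc1[C:1]([CH:5]=[C:7]=[O:8])=[O:6].[C-:4]#[O+:9]`

As drawn, from left to right, either reaction is a loss of carbon monoxide from a furan-2,3-dione to an alpha-oxoketene.

One change separates the 1,3-dioxolan-2-yl member from the ethoxy member: the group on the benzene ring. Everything else in the drawing is shared, labels included. Each reactant carries a five-membered ring of four carbons and one oxygen. Reading round it: C1, C5, C7, C4, O6, and back to C1. C1-C5 is drawn as a double bond, C7 carries O8 as a carbonyl, C4 carries O9 as a carbonyl, and C1 also bears the benzene ring. Two bonds break in each member: O6-C4 and C4-C7. That frees C4 with O9 as carbon monoxide, the one product common to both, and C4-O9 rises to a triple bond. In the other product the ring is open. O6-C1 rises to a double bond, which makes C1 a ketone carbon. C5-C1 drops to a single bond. C7-C5 rises to a double bond, which gives the ketene unit of C5, C7 and O8.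

Now the varied group. It stands on the benzene carbon next to the one bearing C1. That counts as further off: it is on no atom that changes a bond, and next to none. In the 1,3-dioxolan-2-yl member it is a saturated five-membered ring with two oxygens, attached through the carbon between them. In the ethoxy member it is an oxygen on the benzene ring carrying a two-carbon chain. Each group stays intact and keeps its position in the oxoketene.

Both levels use one set of geometries, optimised at B3LYP-D3(BJ)/def2-SVP; the zero of both barriers is the reactant at its lowest located minimum; a gap is called only where it is larger than 1.0 kcal/mol; the barriers are given in electronic energy, in the gas phase.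

At B3LYP-D3(BJ)/def2-SVP the barrier is 29.9 kcal/mol for the 1,3-dioxolan-2-yl member and 30.9 kcal/mol for the ethoxy member; the gap, 1.0 kcal/mol, is too close to call.

The 1,3-dioxolan-2-yl member's barrier stands at 26.2 kcal/mol and the ethoxy member's at 28.0 kcal/mol at B3LYP-D3(BJ)/def2-TZVP: the two lie 1.8 kcal/mol apart, and the 1,3-dioxolan-2-yl member has the lower barrier.

Between B3LYP-D3(BJ)/def2-SVP and B3LYP-D3(BJ)/def2-TZVP the two barriers move by -3.7 kcal/mol (the 1,3-dioxolan-2-yl member) and -2.9 kcal/mol (the ethoxy member); taken as the ethoxy member's barrier less the 1,3-dioxolan-2-yl member's, the gap is +1.0 kcal/mol at B3LYP-D3(BJ)/def2-SVP and +1.8 kcal/mol at B3LYP-D3(BJ)/def2-TZVP, a move of 0.8 kcal/mol.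

Across 345 counted pairs of 238 reactions in this class, a single barrier moves by a median of 3.4 kcal/mol, the gap of a pair by a median of 0.2 kcal/mol, signs left aside; eight of ten gaps stay within 0.7 kcal/mol; among the 196 pairs with a called gap at B3LYP-D3(BJ)/def2-SVP the order is the same at B3LYP-D3(BJ)/def2-TZVP for 179, the other way round for none and too close to call for 17; this pair is among those counted.

If a further pair of this class is in question, the gap at B3LYP-D3(BJ)/def2-SVP carries over to B3LYP-D3(BJ)/def2-TZVP as it is, within 0.7 kcal/mol in eight cases of ten; the barriers themselves move at least twice as far: 3.4 kcal/mol in the median against 0.2 kcal/mol; the 0.7 kcal/mol comes from the spread of the gaps' moves and says nothing of the error of either level.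

Here the gap moves by 0.8 kcal/mol, which is beyond the allowance of 0.7 kcal/mol; and an order that cannot be called at B3LYP-D3(BJ)/def2-SVP is called at B3LYP-D3(BJ)/def2-TZVP: the lower barrier is the 1,3-dioxolan-2-yl member's.

How often such an estimate holds was counted on some computed cases of the class; for further cases it may hold less often.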